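Start with what the forecaster could see, and what it could not. It had the two drawn structures, the list of bonds that change, the shape of the path that was asked for, and the level and medium. It had no number from the calculation at all. You are in the same position for the next few minutes, so look at the drawing with me.

The reactant is `C1CCC([C:4]([CH2:6][O:2][CH:1]=[CH2:5])=[CH2:7])C1` and the product is `C1CCC([C:4](=[CH2:6])[CH2:7][CH2:5][CH:1]=[O:2])C1`. Which atoms take part? O2, C1, C5, C7, C4 and C6. C5-C7 forms. O2-C6 breaks. C1-O2 rises to a double bond, and C6-C4 rises to a double bond as well. C5-C1 drops to a single bond, and C4-C7 drops to a single bond. At the transition state the reacting atoms form a ring of six atoms, a chair. Where does the cyclopentyl group sit? On C4, the middle carbon of the allyl part, an atom that stands at neither end of C5-C7 or O2-C6.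

Now the reasoning from the drawing alone. The forecaster reasoned that a group on C4 touches no forming or breaking bond directly. It expected the group to help the growing double bond of the product, and it expected the barrier to come down somewhat from that of the parent ether. The forecaster thought that the vinyl side, bearing no substituent, would leave the balance of the two bond changes alone. It assumed that a carbon-oxygen bond is weaker than a carbon-carbon bond, which is mistaken as a general rule because the two are typically of similar strength, and so it reasoned that cleavage should run a little in front of bond formation. From this it expected a long forming bond and a stretched breaking bond at the saddle point. What about the position of the saddle point? The forecaster argued that trading an enol ether for a carbonyl group should release a good deal of energy, so the transition state should be early.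

That is all the drawing could offer; now turn to the computed saddle point, beginning with geometry. How far apart are the two carbons that must join? The optimised structure has a C5-C7 distance of 2.36 Å at the transition state, against a C5-C7 distance of 1.55 Å at the product end of the path. The blind forecast of 2.25 Å for C5-C7 at the transition state came out 0.11 Å too short, which counts as a hit.

And the bond to oxygen? It starts from an O2-C6 distance of 1.43 Å at the reactant end of the path, and the saddle point shows an O2-C6 distance of 1.94 Å at the transition state. On this second length, the forecast of 1.95 Å for O2-C6 came out 0.01 Å too long, which counts as a hit.

Next you want the height of the climb, and for that you need a convention. Throughout, energies are given in electronic energy at PBE0-D3(BJ)/def2-SVP//B3LYP-D3(BJ)/def2-SVP in the gas phase, unless something else is named, and a barrier is counted from the reactant at its lowest located minimum. How much does the choice of functional matter to the figure? Across the levels that were tried, the barrier in electronic energy above the reactant at its lowest located minimum in the gas phase, always with the saddle point and the minima on both sides as optimised at B3LYP-D3(BJ)/def2-SVP, comes to 28.2 kcal/mol at B3LYP-D3(BJ)/def2-SVP, 27.2 kcal/mol at B3LYP-D3(BJ)/def2-TZVP, 34.1 kcal/mol at ωB97M-V/def2-TZVP, 35.1 kcal/mol at ωB97X-D/def2-SVP and 31.1 kcal/mol at PBE0-D3(BJ)/def2-SVP. As for the height, the blind forecast of 27.0 kcal/mol for the barrier in electronic energy above the reactant at its lowest located minimum at PBE0-D3(BJ)/def2-SVP//B3LYP-D3(BJ)/def2-SVP in the gas phase came out 4.1 kcal/mol too low. The other side of the hill is also of interest: the calculation finds a reaction energy in electronic energy between the separate, relaxed molecules of the two sides at PBE0-D3(BJ)/def2-SVP//B3LYP-D3(BJ)/def2-SVP in the gas phase that comes to -17.0 kcal/mol.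

One question is left: where along the path does the saddle point lie? Distances alone do not answer that, so you turn to bond orders. A word on definitions: bond orders are Wiberg bond orders in the IAO basis and charges are IAO charges, at B3LYP-D3(BJ)/def2-SVP. For the carbon-carbon bond, C5-C7 has made 31% of its change in bond order at the transition state. For the bond to oxygen, O2-C6 has made 54% of its change in bond order. Averaging over the pair, the two forming and breaking bonds have made 42% of their change in bond order on average. Concerning the position, the blind forecast that the transition state would be early does not hold: the saddle point is central.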